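Question: what barrier does the step `O=[N+]([O-])[c:8]1nc[cH:7][n:5][n:2]1.CC(C)(C)C[C:4]#[CH:6]>>CC(C)(C)C[c:4]1[c:8]([N+](=O)[O-])nc[cH:7][cH:6]1.[N:5]#[N:2]` have, and what does its class say for a next step of the same class? The nitro group sits on C8 of the six-membered ring of `O=[N+]([O-])[c:8]1nc[cH:7][n:5][n:2]1`, and C8 is bonded to N2 and to the unlabelled ring nitrogen. C7 carries one hydrogen, and its ring neighbours are N5 and an unlabelled ring carbon that carries a hydrogen of its own. N2 and N5 are bonded to each other, and the ring holds three nitrogens and three carbons. In the alkyne `CC(C)(C)C[C:4]#[CH:6]`, C4 and C6 are the two ends of the triple bond: C4 bears a methylene group with a tert-butyl group on it, and C6 bears one hydrogen.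

As drawn, from left to right, this step is a Diels-Alder reaction of a triazine or pyridazine with an alkyne in which dinitrogen leaves in the same kinetic step. From the saddle point the path followed at this level leads down to the aromatic ring and dinitrogen and passes the bicyclic adduct's geometry without stopping at a minimum.

The alkyne adds across the ring at C8 and C7, the two ring atoms that stand opposite each other. The carbon with the methylene group meets the carbon with the nitro group: C8-C4 forms. The carbon with the hydrogen meets the other ring carbon: C7-C6 forms. C8-N2 breaks and N5-C7 breaks, and N2 and N5 leave the ring as `[N:5]#[N:2]`. What is new in `CC(C)(C)C[c:4]1[cH:6][cH:7]cn[c:8]1[N+](=O)[O-]` is a six-membered pyridine ring with C4 and C6 as its new members, in which the nitro group on C8 and the methylene group on C4 stand on neighbouring atoms.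

Counted from the separated molecules: electronic energies, gas phase, geometries from B3LYP-D3(BJ)/def2-SVP throughout. This step's barrier is 14.2 kcal/mol at B3LYP-D3(BJ)/def2-SVP and 18.4 kcal/mol at B3LYP-D3(BJ)/def2-TZVP: it moves by +4.2 kcal/mol. Computed alike, 296 steps of its class show a median move of +3.5 kcal/mol; eight of ten of those steps lie between +2.7 kcal/mol and +5.0 kcal/mol: this step lies inside that span. For a next step of this class computed alike, add the class's median to its barrier at B3LYP-D3(BJ)/def2-SVP and allow 1.5 kcal/mol either way for the barrier at B3LYP-D3(BJ)/def2-TZVP: eight of ten or more of the counted steps lay inside. Left as they are, this step's two barriers are 4.2 kcal/mol apart; adding the median gives 17.7 kcal/mol and leaves 0.7 kcal/mol: within the allowance. This step is not among the 296 steps counted.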